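`CC(C)[N+:6](=[CH2:3])[C-:2](C#N)[C:1](CC#N)=[O:8]`

One group separates these two structures: C1 carries a cyanomethyl group in `[CH2:3]=[N+:6]([C-:2](C#N)[C:1](=[O:8])CC#N)C(C)C` and a propyl group in `[CH2:3]=[N+:6]([C-:2](C#N)[C:1](=[O:8])CCC)C(C)C`. The remainder is identical in both. C1 is a carbonyl carbon bonded to O8 and to C2. C2 bears a cyano group and is joined to N6, and N6 carries an isopropyl group and a double bond to the methylene end C3. The formal charges stand as plus on N6 and minus on C2.

What happens to such a molecule is drawn for the cyanomethyl member as `CC(C)[N+:6](=[CH2:3])[C-:2](C#N)[C:1](CC#N)=[O:8]>>CC(C)[N:6]1[CH2:3][O:8][C:1](CC#N)=[C:2]1C#N` and for the propyl member as `CCC[C:1]([C-:2](C#N)[N+:6](C(C)C)=[CH2:3])=[O:8]>>CCC[C:1]1=[C:2](C#N)[N:6](C(C)C)[CH2:3][O:8]1`. The drawn product holds a five-membered ring. In the same step C3-O8 forms, C1-O8 drops to a single bond, C2-C1 rises to a double bond and N6-C3 drops to a single bond. The varied group stands on C1, next to O8, an atom that gains a bond.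

What has to be known? Does a change at C1 reach the barrier, and in which direction? Does it show at the two ends of the new bond? Where does each step end? These questions call for numbers, and numbers call for terms.

A barrier needs a stated convention: unless something else is named, an energy here is an electronic energy at ωB97M-V/def2-TZVP on geometries from B3LYP-D3(BJ)/def2-SVP in the gas phase and a barrier is counted from the reactant at its lowest located minimum. For this pair, from the propyl member to the cyanomethyl member the barrier in electronic energy above the reactant at its lowest located minimum at ωB97M-V/def2-TZVP//B3LYP-D3(BJ)/def2-SVP in the gas phase goes up by 1.5 kcal/mol, from 5.4 kcal/mol to 6.9 kcal/mol.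

A barrier alone leaves the transition states unseen. What stands at each of them? Charges and progress along the path have to be defined as well: the bond orders are of Wiberg's kind, in the IAO basis and the charges are IAO charges, at B3LYP-D3(BJ)/def2-SVP. Where on the path does each saddle point stand? The transition state is early in both members.

The varied group sits next to O8. What charge does that atom carry at each saddle point? The calculation places -0.45 e on O8 at the transition state of the propyl member and -0.43 e on O8 at the transition state of the cyanomethyl member. C3, at the other end of the new bond, is the next atom to ask about. The charge on C3 at the transition state of the propyl member, -0.02 e, and that at the transition state of the cyanomethyl member, 0.00 e, are about the same.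

Then the end of the path. Where does each product lie, relative to its own reactant? The reaction energy in electronic energy between the reactant and the product, each at its lowest located minimum at ωB97M-V/def2-TZVP//B3LYP-D3(BJ)/def2-SVP in the gas phase for the cyanomethyl member, -7.3 kcal/mol, is higher than that for the propyl member, -11.1 kcal/mol.

A careful reader still has to ask about the barriers themselves: does the pair keep its order at another level? The barrier in electronic energy above the reactant at its lowest located minimum at B3LYP-D3(BJ)/def2-SVP in the gas phase for the cyanomethyl member, 8.9 kcal/mol, is higher than that for the propyl member, 7.1 kcal/mol.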